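Bonds to make and break, with the step drawn out as `O=[N+]([O-])c1ccc([S@:6]([CH2:5][CH:9]=[CH2:1])=[O:4])cc1>>O=[N+]([O-])c1ccc([S:6][O:4][CH2:1][CH:9]=[CH2:5])cc1`: C1-O4 has to form, and C5-S6 has to break. The step drawn here, read from left to right, is a [2,3]-sigmatropic rearrangement of an allylic sulfoxide or selenoxide (the Mislow-Evans type).

Left side, for my own later sake. The reactant `[CH2:1]=[CH:9][CH2:5][S@:6](=[O:4])c1ccc([N+](=O)[O-])cc1` is a sulfoxide: S6 has three neighbours as drawn, namely O4 by a double bond, C5 by a single bond, and a carbon of a benzene ring. The sulfur is drawn as a stereocentre with a defined configuration. C5 is a methylene group joined to C9, C9 carries one hydrogen, and C9 is double-bonded to C1, a terminal methylene group. So the chain on sulfur is a plain allyl group, with nothing but hydrogen as a further substituent at C5, C9 and C1. The benzene ring carries a nitro group para to the sulfur, and that group, with its formal charges on nitrogen and on one oxygen, is drawn the same on both sides.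

Right side. The product `[CH2:5]=[CH:9][CH2:1][O:4][S:6]c1ccc([N+](=O)[O-])cc1` has the same atoms in a new order: S6 is joined to the ring carbon and to O4, each by a single bond, O4 is joined to C1, C1 is a methylene group joined to C9, and C9 is double-bonded to C5. It is an allyl ester of a sulfenic acid, and no stereocentre is drawn at S6.

Now the bookkeeping. O4 stays on S6, and S6-O4 drops to a single bond. C1-O4 is the new bond, and it ties the oxygen to what was the terminal alkene carbon of the reactant. C5-S6 is lost, and C5 has no heteroatom neighbour on the right. C9-C5 rises to a double bond. C1-C9 drops to a single bond. The allyl chain is attached through C5 on the left and through C1 on the right. In plain drawings the two ends of the chain look alike, which is the trap; the labels tell them apart. Count: one bond forms, one bond breaks, three bonds change order. At the saddle point the reacting atoms form a ring of five atoms: C1, C9, C5, S6 and O4. How far have C1-O4 and C5-S6 come there, and where does this step stand among steps of its kind?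

At B3LYP-D3(BJ)/def2-SVP in the gas phase: electronic energies, counted from the minimum at the reactant end of the path; a bond's progress is the share made of its change in Wiberg bond order between the path's two ends. 10.5 kcal/mol up to the saddle point, -11.6 kcal/mol from end to end of the path. The saddle point has C1-O4 at 2.15 Å (bond order 0.31) and C5-S6 at 2.48 Å (bond order 0.33). At the saddle point the two forming and breaking bonds have come 45% of their way on the mean; its class, 43 steps computed alike, has a median of 45%, with eight of ten from 39% to 48%: this step lies inside that span. These steps split at their median reaction energy, -10.6 kcal/mol: the more downhill half has its saddle points at a median of 42%, the other half at 47%: in this class the bonds have come less far at the saddle points of the more downhill steps; this step is of the more downhill half. Its class beside two others computed alike, in the order of their median reaction energies; each gives that median and the median of how far the bonds have come at the saddle points: an epoxidation of an alkene by a peracid (the Prilezhaev reaction), 176 steps: -53.6 kcal/mol, 27%; this step's class, 43 steps: -10.6 kcal/mol, 45%; a Chugaev elimination, 61 steps: +3.3 kcal/mol, 45%. A next step of this step's class has 6 points to allow for around the class's median: eight of ten or more of its steps keep within that; less far the more downhill that next step is. The def2-SVP basis is too small for the bonds of oxidised sulfur. On the same geometries the more reliable ωB97M-V/def2-TZVP gives this step a barrier of 22.8 kcal/mol and a reaction energy of -1.4 kcal/mol. At ωB97M-V/def2-TZVP the median reaction energy for this step's class would be about -2 kcal/mol in place of -10.6 kcal/mol. In solution an allylic sulfoxide is as a rule more stable than its sulfenate, so that rearrangement usually runs slightly uphill.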